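`C[C:6](=O)[O:4][CH:5]1CC[CH:3]1N`

Groups as drawn: C5 carries the ester oxygen O4, and its ring neighbour C3 carries a primary amino group, in `C[C:6](=O)[O:4][CH:5]1CC[CH:3]1N>>C[C:6](=O)[CH:3](N)CC[CH:5]=[O:4]`. In this step a carbon-carbon bond forms, a carbon-carbon bond breaks, a carbon-oxygen bond breaks and a carbon-oxygen single bond becomes a double bond; the steps of its class, steps that start from one molecule, taken from two public data sets and computed anew, all share this pattern of bonds between the same elements. The sorting looks at the changing bonds and at which of them share an atom, at nothing beyond in the molecule; the members hold up to 10 non-hydrogen atoms.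

The reactant is the acetate ester of a cyclobutanol, with the amino group on the ring carbon next to the one bearing the ester oxygen. The ring has four carbons: C3, C5 and two methylene carbons that link them the other way round. C3 and C5 each hold one hydrogen. C6 is the acyl carbon: it bears a methyl group and a carbonyl oxygen, and its single bond to O4 ties the acetyl unit to the ring. As drawn, C6 and C3 are not bonded. In the step, C3-C5 breaks, which opens the ring. C6-O4 breaks and C3-C6 forms. C5-O4 rises to a double bond. At the saddle point the reacting atoms C3, C5, O4 and C6 form a ring of four atoms. The product is an open chain, an amino ketone with an aldehyde end: C3 now bears the acetyl group, and C5 is the aldehyde carbon, with O4 as its carbonyl oxygen.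

Counted from the minimum at the reactant end of the path: electronic energies, gas phase, geometries from B3LYP-D3(BJ)/def2-SVP throughout. Between B3LYP/def2-SVP and B3LYP-D3(BJ)/def2-SVP this step's barrier moves by -2.3 kcal/mol: from 74.7 kcal/mol to 72.4 kcal/mol. The 107 steps of its class computed alike show -1.2 kcal/mol in the median for that change, eight of ten between -2.2 kcal/mol and -0.3 kcal/mol: this step lies under the lower end of that span. The barrier at B3LYP-D3(BJ)/def2-SVP of a next step computed alike is estimated by its barrier at B3LYP/def2-SVP with the class's median added, give or take 1.0 kcal/mol: of the steps counted, eight of ten or more bear that out. Taken as it is, this step's barrier at B3LYP/def2-SVP misses the one at B3LYP-D3(BJ)/def2-SVP by 2.3 kcal/mol; adding the median gives 73.5 kcal/mol and leaves 1.1 kcal/mol: outside the allowance. The 107 steps counted include this step.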